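`C[N+:9]([B-:7](F)(F)[CH2:6][C:2](c1c(F)c(F)c(F)c(F)c1F)=[CH2:1])=[CH2:4]`

The same frame stands in both reactions. A boron atom, B7, carries two fluorines and is bonded to N9 and to the methylene carbon C6. N9 bears a methyl group and is double-bonded to the methylene carbon C4. C6 is joined to C2, and C2 is double-bonded to the terminal methylene carbon C1. The pentafluorophenyl member is `C[N+:9]([B-:7](F)(F)[CH2:6][C:2](c1c(F)c(F)c(F)c(F)c1F)=[CH2:1])=[CH2:4]>>C[N:9]([B:7](F)F)[CH2:4][CH2:1][C:2](c1c(F)c(F)c(F)c(F)c1F)=[CH2:6]`, and the cyano member is `C[N+:9]([B-:7](F)(F)[CH2:6][C:2](C#N)=[CH2:1])=[CH2:4]>>C[N:9]([B:7](F)F)[CH2:4][CH2:1][C:2](C#N)=[CH2:6]`.

In each of them C1-C4 forms and C6-B7 breaks. In the same step C1-C2 drops to a single bond, C2-C6 rises to a double bond and N9-C4 drops to a single bond.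

The one change is the group on C2. In one member that group is a six-membered ring with five fluorines, and in the other it is a carbon triply bonded to nitrogen. C2 neither gains nor loses a neighbour, yet it is bonded to C1, which takes on the new bond, and to C6, which gives up its bond to boron. The changed group therefore stands next to atoms that react, and on neither of them. What does this exchange do to the barrier? And what does it do at the saddle point?

The barrier comes next. The level is ωB97M-V/def2-TZVP//B3LYP-D3(BJ)/def2-SVP in the gas phase, the energies are given in electronic energy and a barrier is counted from the reactant at its lowest located minimum, unless something else is named. Going through the pair, from the pentafluorophenyl member to the cyano member the barrier in electronic energy above the reactant at its lowest located minimum at ωB97M-V/def2-TZVP//B3LYP-D3(BJ)/def2-SVP in the gas phase goes up by 3.9 kcal/mol, from 11.1 kcal/mol to 15.0 kcal/mol.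

Now the saddle point of each member. The group stands on C2, and C2 is bonded to C1. The next bond to ask about is therefore the forming C1-C4, and then C6-B7 on the other side of C2. How far has each bond come, and what charge sits on the atoms at its ends? Charges are IAO charges and bond orders are Wiberg bond orders in the IAO basis, at B3LYP-D3(BJ)/def2-SVP. The two members are about the same in the share of its change in bond order that C1-C4 has made, the share of its change in bond order that C6-B7 has made, the charge on C1, the charge on C6, the charge on B7 and the charge on C4, all at the transition state. As for the place of the saddle point on the path, the transition state is early in both members.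

Where does the step end? In each product boron is bonded to N9 and no longer to C6, and C4 is joined to C1. For the two ends of the path, the reaction energy in electronic energy between the reactant and the product, each at its lowest located minimum at ωB97M-V/def2-TZVP//B3LYP-D3(BJ)/def2-SVP in the gas phase for the cyano member, -20.3 kcal/mol, is higher than that for the pentafluorophenyl member, -23.2 kcal/mol.

The two saddle points also have energies at the level of their own geometries, and the barrier in electronic energy above the reactant at its lowest located minimum at B3LYP-D3(BJ)/def2-SVP in the gas phase for the cyano member, 10.4 kcal/mol, is higher than that for the pentafluorophenyl member, 7.1 kcal/mol.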